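`C[CH2:1][CH:6](O)[NH:8][N:4]=O`

Look at the ring of four reacting atoms at the saddle point, C1, C6, N8 and N4, and find them in the reaction as drawn: `C[CH2:1][CH:6](O)[NH:8][N:4]=O>>[H]/[N:8]=[CH:6]/O.C[CH2:1][N:4]=O`. The steps classed with this one are steps that start from one molecule, taken from a public data set and computed anew; they share one pattern of bonds with it: a carbon-nitrogen bond forms, a carbon-carbon bond breaks, a nitrogen-nitrogen bond breaks and a carbon-nitrogen single bond becomes a double bond. In the steps of one class the same bonds change and the same ones share an atom; the members have at most 9 non-hydrogen atoms.

What do you have on the left? You have one open-chain molecule, `C[CH2:1][CH:6](O)[NH:8][N:4]=O`. Start at C1: it is a methylene carbon with a methyl group on it, an ethyl group in all, and it is bonded to C6. What does C6 bear? A hydroxyl group and one hydrogen, besides its bonds to C1 and N8. N8 bears one hydrogen and is bonded to N4, and N4 has a double bond to oxygen, a nitroso group on an amine nitrogen. Now the changes, and you can name each of them by its atoms. C6-C1 breaks, which parts the ethyl group from C6. N8-N4 breaks, which parts the nitroso group from N8. C1-N4 is the new bond, and it joins those two groups. C6-N8 rises to a double bond. What do you get on the right? Two molecules, where you began with one. In `[H]/[N:8]=[CH:6]/O`, C6 bears hydrogen, hydroxyl and the double bond to N8, and N8 bears one hydrogen. In `C[CH2:1][N:4]=O`, nitrosoethane, N4 bears the ethyl group through C1.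

B3LYP-D3(BJ)/def2-SVP for energies, geometries and harmonic frequencies alike, an ideal gas at 298.15 K and 1 atm; in this class one molecule passes through the saddle point, and barriers count from the minimum at the reactant end of the path. The Gibbs free energy of activation is the electronic barrier plus the changes in zero-point energy and thermal enthalpy, plus the entropy term, which is minus the temperature times the change in entropy. The electronic barrier of this step, 71.4 kcal/mol, becomes 68.4 kcal/mol in free energy: the correction amounts to -3.0 kcal/mol. -0.1 kcal/mol is the entropy term by itself: translation and nearly all rotation of the single molecule carry through to the saddle point unchanged. Among 55 steps of this class the correction runs from -4.3 kcal/mol to -1.0 kcal/mol in four cases of five, with -2.7 kcal/mol as its median; the step told here lies inside that range. To estimate a further step of this class, take 2.7 kcal/mol off its electronic barrier and expect to be within 1.7 kcal/mol, as for at least four in five counted steps. Tried on this step: 71.4 kcal/mol with 2.7 kcal/mol taken off comes to 68.7 kcal/mol; the calculation gives 68.4 kcal/mol: 0.3 kcal/mol off, inside the margin.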